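How close does a forecast made from the drawing alone come to the calculation for this step?

The forecaster could see the structures, the bonds that change, the level, the medium and what was being asked, and it could see no number of the calculation. This is the step it had in front of it: `C[Si](C)(C)O[C:4]1=[CH:6][CH2:7][S:1][CH:9]=[CH:5]1>>C[Si](C)(C)O/[C:4]([CH:6]=[CH2:7])=[CH:5]/[CH:9]=[S:1]`.

The step drawn here, read from left to right, is a six-electron ring opening of a 2H-thiopyran, in which the bond from sulfur to the saturated ring carbon breaks, to an open-chain thiocarbonyl compound with a cis middle double bond.

Read the drawing first. The ring of the reactant has six atoms. Going around it, we meet S1, C7, C6, C4, C5, C9 and then S1 again. C7 is the saturated methylene carbon, C4 carries the siloxy group, and C6-C4 and C5-C9 are drawn as the ring double bonds. S1-C7 breaks. On the right of the arrow the ring is gone. The chain now runs from the methylene end at C7 through C6, C4, C5 and C9 to S1. C7-C6, C4-C5 and S1-C9 each rise to a double bond, while C6-C4 and C5-C9 each drop to a single bond. The trimethylsilyl group stays attached through its oxygen to C4.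

The forecaster reasoned that a carbon-sulfur pi bond was weak relative to the single bond it replaced. The open chain should therefore lie well above the ring, and the opening should cost energy. A transition state on such a path should be late. The forecaster reasoned that large, soft sulfur would let the bond stretch a long way before the pi system committed. It argued that the siloxy group on C4 would trim the barrier somewhat by donating into the diene. It expected one figure for the barrier and one for S1-C7 at the transition state.

Now we can turn to the calculation, and we take it in three turns: the saddle point and its length, then how far the bonds have come, then the energies. The search ends on a saddle point with a single imaginary frequency of 212i cm-1, and the path runs in one stage. The optimised structures have S1-C7 measuring 1.84 Å at the reactant end of the path and S1-C7 measuring 2.58 Å at the transition state. The forecast of 2.40 Å for S1-C7 came out 0.18 Å too short.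

Next comes the question of how far each bond has changed at that point. Here by bond order is meant the Wiberg bond order in the IAO basis, by charge the IAO charge, at B3LYP-D3(BJ)/def2-SVP. The saddle point carries S1-C7 with a bond order of 0.32 at the transition state. Around the chain of ring atoms the calculation has S1-C9 with a bond order of 1.54, C7-C6 with a bond order of 1.58 and C4-C5 with a bond order of 1.35. The two remaining bonds appear as C6-C4 with a bond order of 1.24 and C5-C9 with a bond order of 1.40. S1-C7 stands at 73% of its change in bond order. As for where the saddle point lies along the path, the blind forecast that the transition state would be late holds: the saddle point is late.

The charges on the two ends of the bond that opens belong here too, with a charge of 0.17 e on S1 at the reactant end of the path and a charge of -0.07 e on S1 at the transition state. The other end has a charge of -0.31 e on C7 at the reactant end of the path and a charge of -0.20 e on C7 at the transition state.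

That leaves the energies. Unless something else is named, barriers are counted from the reactant at its lowest located minimum and given in electronic energy with zero-point energy, in the gas phase, at ωB97M-V/def2-TZVP//B3LYP-D3(BJ)/def2-SVP. The ring and the open chain are separated by a reaction energy that comes to 13.2 kcal/mol in electronic energy with zero-point energy between the reactant and the product, each at its lowest located minimum at ωB97M-V/def2-TZVP//B3LYP-D3(BJ)/def2-SVP in the gas phase. The climb to the saddle point comes out as a barrier of 26.1 kcal/mol in electronic energy with zero-point energy above the reactant at its lowest located minimum at ωB97M-V/def2-TZVP//B3LYP-D3(BJ)/def2-SVP in the gas phase. The blind forecast of 30.0 kcal/mol for the barrier in electronic energy with zero-point energy above the reactant at its lowest located minimum at ωB97M-V/def2-TZVP//B3LYP-D3(BJ)/def2-SVP in the gas phase came out 3.9 kcal/mol too high.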